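`CO/[CH:6]=[CH:1]/CCC/[CH:7]=[C:2](\Cl)[CH:3]=[CH2:4]`

Question: what happens along the path of the step below, and how high is its barrier?

C6 carries the methoxy group and is double-bonded to C1. C2 carries the chlorine and stands between C7 and C3, and C3 is joined to the methylene end C4. Three methylene carbons link C1 to C7. Drawn with its labels, the step is `CO/[CH:6]=[CH:1]/CCC/[CH:7]=[C:2](\Cl)[CH:3]=[CH2:4]>>CO[C@H:6]1[CH2:4][CH:3]=[C:2](Cl)[C@@H:7]2CCC[C@@H:1]21`. The step drawn here, read from left to right, is an intramolecular Diels-Alder reaction.

Two bonds form, C4-C6 and C7-C1. The product as drawn holds a six-membered ring fused to a five-membered ring. C3-C2 rises to a double bond, while C4-C3, C2-C7 and C6-C1 each drops to a single bond.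

The forecaster reasoned that the methoxy group on C6 would place the nucleophilic character of the C6-C1 double bond on C1. It argued that the chlorine on C2 would make C7 the more electrophilic end of the four-carbon unit, while C4 would stay a plain methylene end. The forecaster concluded that C7-C1 would change before C4-C6 because C7-C1 also closes the tethered ring. The forecaster expected a single transition state and no intermediate, so that the path would run in one stage. It expected the transition state to be central because both forming bonds would be partly developed there. The forecaster thought that the tether would lower the barrier somewhat.

Unless the sentence names something else, read every energy as electronic energy at B3LYP-D3(BJ)/def2-SVP in the gas phase and every barrier as measured from the minimum at the reactant end of the path. Here bond orders are Wiberg bond orders in the IAO basis.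

Look at C4-C6 and C7-C1: once 2% of the stretch of the path in which the bonds change lies behind, the electronic energy at B3LYP-D3(BJ)/def2-SVP in the gas phase has come to 12.8 kcal/mol above the minimum at the reactant end of the path; C4-C6 measures 2.72 Å (bond order 0.05), C7-C1 measures 2.61 Å (0.06).

Where does the transition state lie? The transition state lies at 47% of the stretch of the path in which the bonds change.

The climb to the saddle point is a barrier of 31.1 kcal/mol in electronic energy above the minimum at the reactant end of the path at ωB97M-V/def2-TZVP//B3LYP-D3(BJ)/def2-SVP in the gas phase. Beside it stands a barrier of 25.7 kcal/mol in electronic energy above the minimum at the reactant end of the path at B3LYP-D3(BJ)/def2-SVP in the gas phase. On the height of the climb, the blind forecast of 24.0 kcal/mol for the barrier in electronic energy above the minimum at the reactant end of the path at B3LYP-D3(BJ)/def2-SVP in the gas phase came out 1.7 kcal/mol too low, which counts as a hit.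

The blind forecast that the transition state would be central does not hold: at the transition state the two forming bonds stand, on average, at 39% of their change in bond order; under 40% counts as early and over 60% as late, so it is early; the per cent of the stretch measures something else, the place on the way.

The blind forecast that C7-C1 would change before C4-C6 along the path stays open: the calculation does not settle it.

Concerning the number of stages, the forecast that the path would run in one stage holds: along the path the bonds change in one stage.

At C4-C6 and C7-C1 again, once 96% of the stretch of the path in which the bonds change lies behind, the electronic energy at B3LYP-D3(BJ)/def2-SVP in the gas phase has come to 12.0 kcal/mol below the minimum at the reactant end of the path; C4-C6 measures 1.72 Å (bond order 0.90), C7-C1 measures 1.69 Å (0.91).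

From the point at 96% of that stretch the energy has 14.7 kcal/mol yet to fall to the minimum at the product end of the path. The calculation gives a reaction energy of -26.7 kcal/mol in electronic energy between the minima at the two ends of the path at B3LYP-D3(BJ)/def2-SVP in the gas phase.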